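Read from the drawn reaction, `c1ccc(C[N:3]=[N+:8]=[N-:1])cc1.COC[CH:9]=[CH2:5]>>COC[C@H:9]1[N:3](Cc2ccccc2)[N:8]=[N:1][CH2:5]1`, the groups at the reacting atoms are a benzyl group on N3 and a methoxymethyl group on C9. As drawn, from left to right, this step is a 1,3-dipolar cycloaddition of an azide to an alkene. The azide, `c1ccc(C[N:3]=[N+:8]=[N-:1])cc1`, is benzyl azide: a chain of three nitrogen atoms, N3, N8 and N1, with N3 joined to a methylene carbon that carries the phenyl ring. N8 stands in the middle of the chain and bears the formal positive charge. N1 stands at the open end of the chain, bears the formal negative charge and carries no substituent. The alkene, `COC[CH:9]=[CH2:5]`, is allyl methyl ether, and its double bond joins C9 and C5. C9 bears one hydrogen and the methoxymethyl group. The ether oxygen of that group stands one methylene carbon away from C9, and a methyl group ends the chain. C5 is a methylene end with two hydrogens and no further group. Each of the two molecules therefore brings one reacting atom with a carbon substituent and one end without a substituent. Two bonds form in the same step. N3-C9 joins the two atoms that carry groups, and N1-C5 joins the two unsubstituted ends. N3-N8 drops to a single bond, and C9-C5 drops to a single bond. The product, `COC[C@H:9]1[N:3](Cc2ccccc2)[N:8]=[N:1][CH2:5]1`, is a five-membered ring of C9, N3, N8, N1 and C5, and its drawing has a double bond between N8 and N1 and carries no formal charges. In this ring N3 is bonded to N8, to C9 and to the methylene carbon of the benzyl group. C5 is a ring methylene between C9 and N1. C9 now has four different neighbours, namely hydrogen, the methoxymethyl group, N3 and C5, and it is drawn as a stereocentre of one configuration. At the saddle point of this step, the reacting atoms N3, N8, N1, C5 and C9 form a ring of five atoms. How far a bond has come means the share that it has made of its change in Wiberg bond order between the path's two ends; energies are electronic, at B3LYP-D3(BJ)/def2-SVP, in the gas phase, counted from the complex of the two partners. The step has a barrier of 17.1 kcal/mol and a reaction energy of -26.2 kcal/mol. The saddle point in numbers: N3-C9 2.19 Å (bond order 0.30) and N1-C5 2.13 Å (bond order 0.37). There the two forming bonds have come 34% of their way on the mean; in its class, 434 steps computed alike, the median is 35% and eight of ten lie between 26% and 39%: this step lies inside that span. Of these steps the half with a reaction energy of -21.0 kcal/mol or under has its saddle points at a median of 34%, the other half at 37%: in this class the bonds have come less far at the saddle points of the more downhill steps; this step is of the more downhill half. Beside two other classes computed alike, from the most downhill on, each with its median reaction energy and the median of how far the bonds have come at its saddle points: 258 steps of the kind a 1,3-dipolar cycloaddition of an azomethine ylide to an alkene: -43.0 kcal/mol, 27%; this step's own class, 434 steps: -21.0 kcal/mol, 35%; 44 steps of the kind a loss of carbon dioxide from a 1,3,4-oxathiazol-2-one to a nitrile sulfide: +8.6 kcal/mol, 62%. A next step of this step's class has 9 points to allow for around the class's median: eight of ten or more of its steps keep within that; less far the more downhill that next step is.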